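`C=C[C:6]#[N+:8][O-:5].O=C1C=CC(=O)[CH:3]=[C:2]1F`

Start with what sits on the reacting atoms. C2 carries a fluorine and C3 carries a hydrogen, and a ring double bond joins these two carbons. Each of them also has a ketone carbonyl as its neighbour in the ring, one on the C2 side and one on the C3 side. At the other end of the reaction, C6 carries a vinyl group.

The fluorinated molecule is `O=C1C=CC(=O)[C:2](F)=[CH:3]1`, a quinone: a six-membered ring with two ketone carbonyls facing each other across it and two carbon-carbon double bonds between them. Its partner is `C=C[C:6]#[N+:8][O-:5]`, a short open chain. The vinyl group sits on C6, a triple bond joins C6 to N8, and N8 is bonded to O5. As drawn, N8 has a formal positive charge and O5 a formal negative charge, and the molecule as a whole is neutral.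

Two bonds form in this reaction: C6-C3 forms at one end of the chain, and O5-C2 forms at the other. C3-C2 drops to a single bond, and C6-N8 goes from a triple to a double bond as drawn.

The product is `C=C[C:6]1=[N:8][O:5][C@:2]2(F)C(=O)C=CC(=O)[C@H:3]12`. Its new five-membered ring runs C6, N8, O5, C2, C3 and back to C6, and it shares the C2 and C3 edge with the old six-membered ring. The fluorine stays on C2, which now also carries O5. The hydrogen stays on C3, which now also carries C6. The vinyl group remains on C6. The formal charges are gone. Both ketone carbonyls remain in the six-membered ring, each beside one of the two shared carbons, and so does the ring's other carbon-carbon double bond.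

As drawn, this reaction is a 1,3-dipolar cycloaddition of a nitrile oxide to an alkene; a card of that class is counted over 54 such reactions that we have computed ourselves, each with a path that joins its two ends; all of them pair a nitrile oxide with a doubly activated cyclic alkene. A barrier counts from the separated molecules; all energies are electronic, at ωB97M-V/def2-TZVP//B3LYP-D3(BJ)/def2-SVP in the gas phase. The card's barriers have a median of 7.4 kcal/mol; eight of ten lie between 5.1 kcal/mol and 12.6 kcal/mol. The card's test on itself: each member is left out in turn and given the median of the others; the mean absolute error is 2.3 kcal/mol, and 56% of the estimates lie within two kcal/mol. The card's estimate for this reaction, made without it, comes to 7.3 kcal/mol. Calculated, the barrier is 9.5 kcal/mol. Among the card's barriers this one lies inside the span that holds eight of ten. The estimate is 2.2 kcal/mol too low; this miss is about as large as the card's mean error, 2.3 kcal/mol. At the saddle point, C6-C3 measures 2.11 Å to 2.24 Å in eight of ten of the card's reactions, 2.17 Å by the card's estimate and 2.14 Å in the calculation; O5-C2 measures 2.20 Å to 2.38 Å in eight of ten of the card's reactions, 2.29 Å by the card's estimate and 2.27 Å in the calculation. Judged by how far the bond changes have come, the transition state is early.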